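`[CH:1]#[CH:5].C1CCC([S:3][OH:2])C1`

A cyclopentyl group sits on S3 of the sulfenic acid, O2 beside it carries H2, and each of the alkyne carbons C1 and C5 bears one hydrogen: `[CH:1]#[CH:5].C1CCC([S:3][OH:2])C1>>C1CCC([S@@:3]([CH:5]=[CH2:1])=[O:2])C1`. As drawn, from left to right, this step is a syn addition of a sulfenic acid to an alkyne over five centres, giving the vinyl sulfoxide. Two bonds form and one breaks. The new bond C5-S3 joins the alkyne to sulfur, and O2-H2 breaks as H2 passes from O2 to C1, where C1-H2 forms. C1-C5, a triple bond in the alkyne, is the double bond of the vinyl group in the product. There C1 is a methylene end, and C5 carries S3 and one hydrogen. The sulfur-oxygen bond is single in the acid and drawn double in the product. S3 has three substituents in the product, the cyclopentyl group, O2 and C5, and is drawn with a defined configuration. Every structure stays as optimised in the gas phase; a solvent model changes the energy alone; the zero of every barrier is the separated molecules; barriers are told in electronic energy, at B3LYP-D3(BJ)/def2-SVP. From the gas phase to a conductor-like polarizable continuum model of acetonitrile this step's barrier goes from 7.3 kcal/mol to 10.5 kcal/mol, and the shift is +3.2 kcal/mol. Taking the 338 counted steps of the class together, the same change of medium shifts the barrier by +3.0 kcal/mol in the median, and by +2.3 kcal/mol to +3.7 kcal/mol in eight of ten; this step, itself counted, lies within that span. If a further step of this class is in question, the class's rule gives that step's barrier in the conductor-like model of acetonitrile as the one in the gas phase plus 3.0 kcal/mol, plus or minus 0.7 kcal/mol, the span's greatest distance from the median; the margin is on the shift alone, not on how true the continuum model is. For the step at hand, 7.3 kcal/mol plus 3.0 kcal/mol gives 10.3 kcal/mol, while the conductor-like model of acetonitrile gives 10.5 kcal/mol; the two lie 0.2 kcal/mol apart, inside the margin; with nothing added the gap would be 3.2 kcal/mol.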